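Across the reaction `Cl[C:7]([CH:5]=[CH2:1])=[CH2:2].CO/[CH:8]=[CH:3]/[N+](=O)[O-]>>CO[C@@H:8]1[CH2:1][CH:5]=[C:7](Cl)[CH2:2][C@H:3]1[N+](=O)[O-]`, two bonds have to be made, C1-C8 and C2-C3, and no bond is broken outright: every other change is a change of order between carbon atoms that stay joined. The step drawn here, read from left to right, is a Diels-Alder reaction. The diene `[CH2:1]=[CH:5][C:7](=[CH2:2])Cl` is a chain of four carbon atoms, C1, C5, C7 and C2 in that sequence, with the double bonds C1-C5 and C7-C2 joined through the single bond C5-C7. Its ends, C1 and C2, are methylene ends; C5 bears one hydrogen and C7 bears the chlorine atom. The partner `CO/[CH:8]=[CH:3]/[N+](=O)[O-]` is an alkene of two carbon atoms: C8 bears a methoxy group and one hydrogen, C3 bears a nitro group and one hydrogen, and the two groups are drawn trans across the double bond C8-C3. The labels fix the pairing of the ends: C1 bonds to the methoxy-bearing carbon C8, and C2 bonds to the nitro-bearing carbon C3. At the saddle point of this step the reacting atoms form a ring of six atoms, and the transition state is endo. Within the diene, C1-C5 drops to a single bond, C7-C2 drops to a single bond, and C5-C7 rises to a double bond; in the partner, C8-C3 drops to a single bond. The product `CO[C@@H:8]1[CH2:1][CH:5]=[C:7](Cl)[CH2:2][C@H:3]1[N+](=O)[O-]` holds a new six-membered carbocycle whose one double bond, C5-C7, carries the chlorine atom on C7; the neighbouring ring atoms C8 and C3 now bear the methoxy and nitro groups and are drawn as stereocentres. Electronic energies in the gas phase, barriers from the separated molecules; both levels on geometries from B3LYP-D3(BJ)/def2-SVP. From B3LYP-D3(BJ)/def2-SVP to B3LYP-D3(BJ)/def2-TZVP this step's barrier goes from 17.6 kcal/mol to 22.4 kcal/mol: by +4.8 kcal/mol. The 3,831 steps of its class computed alike show +4.1 kcal/mol in the median for that change, eight of ten between +3.3 kcal/mol and +5.1 kcal/mol: this step lies inside that span. Add the class's median to a barrier at B3LYP-D3(BJ)/def2-SVP: in eight of ten or more of these steps the sum lay within 1.0 kcal/mol of the barrier at B3LYP-D3(BJ)/def2-TZVP; on a next step of the class allow for as much. This step's own sum, 21.7 kcal/mol, misses its barrier at B3LYP-D3(BJ)/def2-TZVP by 0.7 kcal/mol: within the allowance.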